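The forecaster thought straight away of a dipole with two ends and an alkene to receive them. Here is the drawing it was looking at, and you should have it in front of you too: `COC(=O)[CH:5]=[N+:9]=[N-:3].COC(=O)C[C:7](C)=[CH2:1]>>COC(=O)C[C@:7]1(C)[C@H:5](C(=O)OC)[N:9]=[N:3][CH2:1]1`. As drawn, from left to right, this step is a 1,3-dipolar cycloaddition of a diazo compound to an alkene. Partner A is `COC(=O)[CH:5]=[N+:9]=[N-:3]`, which bears N3, C5 and N9, and partner B is `[CH2:1]=[C:7](C)CC(=O)OC`, which bears C1 and C7.

What can you read off the drawing? C5 carries a hydrogen and an ester group, and it is bonded to N9, which is bonded to the outer nitrogen N3. In partner B, C7 carries a methyl group and a side chain that ends in an ester group, while C1 is a plain methylene end. Two bonds form, C5-C7 and N3-C1. C5-N9 and C7-C1 each drop to a single bond. The product holds a five-membered ring, and C7 is now a quaternary centre.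

How high should the barrier be? The forecaster reasoned that an alkene with only alkyl groups would be electron-neutral. It thought that the ester group would take some of the nucleophilic character from C5. It expected the new quaternary centre at C7 to add to the cost of the approach. The forecaster concluded that the barrier should stand clearly above that of an activated alkene.

And the transition state? The forecaster argued that C5 would be the more nucleophilic end of the dipole. It expected C5-C7 to be the more advanced bond, with N3-C1 noticeably longer. The forecaster reasoned that trading two pi bonds for two sigma bonds would release plenty of energy. It concluded that the transition state should be early, with both forming bonds still long.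

Now you can turn to the calculation. Is the path all of one piece? The path has a single stage, and the optimised saddle point has a single imaginary frequency of 449i cm-1.

How far apart are the reacting atoms there? Take the bond at the ester-bearing carbon: the saddle point has a C5-C7 distance of 2.28 Å at the transition state. The forecast of 2.25 Å for C5-C7 turned out 0.03 Å too short, which counts as a hit. Then the bond at the methylene end, where you find an N3-C1 distance of 2.13 Å. The forecast of 2.55 Å for N3-C1 turned out 0.42 Å too long. For comparison, the closed ring has a C5-C7 distance of 1.56 Å at the product end of the path and an N3-C1 distance of 1.48 Å.

A word on the yardstick for what comes next: bond orders are Wiberg bond orders in the IAO basis and charges are IAO charges, at B3LYP-D3(BJ)/def2-SVP. So how far have the new bonds come? You can read a bond order of 0.34 for C5-C7 at the transition state and a bond order of 0.39 for N3-C1. The old multiple bonds stand at a bond order of 1.21 for C5-N9, a bond order of 1.50 for C7-C1 and a bond order of 2.27 for N9-N3. As fractions of the whole journey, C5-C7 stands at 36% of its change in bond order, and N3-C1 stands at 39% of its change in bond order. N3-C1 and C5-C7 are about equally far along at the transition state. On average the two forming bonds stand at 37% of their change in bond order at the transition state. The blind forecast that the transition state would be early holds: the transition state is early.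

Which orbitals face each other? Partner A offers the LUMO of partner A at -2.0 eV at B3LYP-D3(BJ)/def2-SVP, and partner B offers the HOMO of partner B at -6.8 eV at B3LYP-D3(BJ)/def2-SVP. The gap from the HOMO of partner B to the LUMO of partner A at B3LYP-D3(BJ)/def2-SVP, 4.8 eV, is smaller than the gap from the HOMO of partner A to the LUMO of partner B at B3LYP-D3(BJ)/def2-SVP, 7.0 eV. How much charge has moved across? You find a net charge of -0.02 e on partner A at the transition state and a net charge of 0.02 e on partner B at the transition state.

Now the energies. The setting, unless another is named: electronic energy with zero-point energy, ωB97M-V/def2-TZVP//B3LYP-D3(BJ)/def2-SVP, the gas phase, with a barrier measured from the complex of the two partners. What does it take to bend the two partners into their saddle-point shapes? The electronic distortion energy of partner A at B3LYP-D3(BJ)/def2-SVP in the gas phase, 25.4 kcal/mol, is larger than that of partner B, 10.7 kcal/mol. And once they interact? The 25.4 kcal/mol of electronic energy to distort partner A, the 10.7 kcal/mol of electronic energy to distort partner B and the electronic interaction energy of -20.2 kcal/mol between them add up to the barrier of 15.9 kcal/mol in electronic energy above the separated molecules at B3LYP-D3(BJ)/def2-SVP in the gas phase.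

What does the whole step deliver? The calculation arrives at a reaction energy of -22.5 kcal/mol in electronic energy with zero-point energy between the minima at the two ends of the path at ωB97M-V/def2-TZVP//B3LYP-D3(BJ)/def2-SVP in the gas phase. That leaves the height of the pass itself, and for it the calculation has a 26.2 kcal/mol barrier in electronic energy with zero-point energy above the complex of the two partners at ωB97M-V/def2-TZVP//B3LYP-D3(BJ)/def2-SVP in the gas phase. The blind forecast of 24.0 kcal/mol for the barrier in electronic energy with zero-point energy above the complex of the two partners at ωB97M-V/def2-TZVP//B3LYP-D3(BJ)/def2-SVP in the gas phase turned out 2.2 kcal/mol too low.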